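Look at `[CH2:3]=[CH:6][CH+][C:9](=[CH2:1])C(F)F` and start with what sits on the reacting atoms. C9 carries the difluoromethyl group and a double bond to the methylene end C1. C9 is also joined to the carbon with the formal positive charge, and that carbon is joined to C6, which has a double bond to the second methylene end, C3. What must happen? C3 and C1 are the two ends of the chain, and the new bond C3-C1 closes a ring. C3-C6 drops to a single bond, C9-C1 drops to a single bond, and the bond from C9 to the carbon that had the formal positive charge rises to a double bond. You arrive at `FC(F)[C:9]1=C[CH+:6][CH2:3][CH2:1]1`, a five-membered ring with the formal positive charge drawn on C6.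

The saddle point of this ring closure and the minima on both sides were optimised at B3LYP-D3(BJ)/def2-SVP, and every other level here is a single point on those geometries. So what does the closure cost you, and what is the energy of the step as a whole? How far do those numbers differ when you take PBE0-D3(BJ)/def2-TZVP or ωB97X-D/def2-TZVP? As a convention for what comes next, energies are given in electronic energy at B3LYP-D3(BJ)/def2-SVP in the gas phase, unless something else is named, and a barrier is counted from the reactant at its lowest located minimum.

Start with the shifts, taking one level after the other. Going from B3LYP-D3(BJ)/def2-SVP to PBE0-D3(BJ)/def2-TZVP//B3LYP-D3(BJ)/def2-SVP, in electronic energy in the gas phase, lowers the barrier, counted from the reactant at its lowest located minimum, by 2.6 kcal/mol. And the other level? Going from B3LYP-D3(BJ)/def2-SVP to ωB97X-D/def2-TZVP//B3LYP-D3(BJ)/def2-SVP, in electronic energy in the gas phase, moves the barrier, counted from the reactant at its lowest located minimum, by 0.7 kcal/mol, which counts as about the same.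

How high, then, is the barrier itself at each level? With the saddle point and the minima on both sides kept as optimised at B3LYP-D3(BJ)/def2-SVP, the barrier in electronic energy above the reactant at its lowest located minimum in the gas phase comes to 12.2 kcal/mol at B3LYP-D3(BJ)/def2-SVP, 9.6 kcal/mol at PBE0-D3(BJ)/def2-TZVP and 11.5 kcal/mol at ωB97X-D/def2-TZVP.

Now turn to the step as a whole, from the open chain to the ring. The closure comes with a reaction energy in electronic energy between the separate, relaxed molecules of the two sides at B3LYP-D3(BJ)/def2-SVP in the gas phase that comes to -18.3 kcal/mol. Next comes a reaction energy in electronic energy between the separate, relaxed molecules of the two sides at PBE0-D3(BJ)/def2-TZVP//B3LYP-D3(BJ)/def2-SVP in the gas phase that comes to -24.2 kcal/mol. Last comes a reaction energy in electronic energy between the separate, relaxed molecules of the two sides at ωB97X-D/def2-TZVP//B3LYP-D3(BJ)/def2-SVP in the gas phase that comes to -22.7 kcal/mol.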